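`O=[C:9]1[CH:6]=[CH:1][C@@:5]1(F)c1ccoc1`

C9-C5 is the one bond that has to be broken in `O=[C:9]1[CH:6]=[CH:1][C@@:5]1(F)c1ccoc1>>O=[C:9]=[CH:6]/[CH:1]=[C:5](/F)c1ccoc1`, and no new pair of atoms has to be joined. The step drawn here, read from left to right, is an electrocyclic ring opening of a cyclobutenone to a vinylketene. On the left stands the cyclobutenone, a four-membered ring of carbon atoms with a ketone oxygen on one of them. C9 carries that oxygen and is singly bonded to C6 and C5, C6 and C1 each bear one hydrogen and share a double bond, and C5 completes the ring between C1 and C9. C5 is a stereocentre as drawn, and its two substituents are a fluorine atom and a furan ring, bonded through a carbon that has no furan oxygen beside it. On the right stands the vinylketene, an open chain running from the oxygen through C9, C6 and C1 to C5. C9-C6 rises to a double bond, leaving C9 with two double bonds, one to oxygen and one to C6. C6-C1 drops to a single bond, and C1-C5 rises to a double bond. C5 has three neighbours here: C1, the fluorine atom and the furan ring. Across C1-C5 the fluorine atom is drawn trans to C6, with the furan ring cis to C6. Both levels are run on one set of geometries, from B3LYP-D3(BJ)/def2-SVP; all energies are electronic energies in the gas phase; by reaction energy is meant the difference between the minima at the two ends of the path. This step's reaction energy reads -9.1 kcal/mol at B3LYP-D3(BJ)/def2-SVP and -9.9 kcal/mol at B3LYP-D3(BJ)/def2-TZVP; that is a shift of -0.8 kcal/mol. For this class (127 counted steps), the shift has a median of -1.7 kcal/mol, eight of ten from -2.2 kcal/mol to -1.0 kcal/mol; this step is among those counted and lies over that span. For a further step in this class, take 1.7 kcal/mol off the value at B3LYP-D3(BJ)/def2-SVP, and the result estimates its reaction energy at B3LYP-D3(BJ)/def2-TZVP; the margin is 0.7 kcal/mol, as far as that span reaches from the median; what the margin covers is the shift's spread among the counted steps, not the error of either level. Applied to this step, the rule turns -9.1 kcal/mol into -10.8 kcal/mol (less 1.7 kcal/mol), where B3LYP-D3(BJ)/def2-TZVP gives -9.9 kcal/mol, a gap of 0.9 kcal/mol, outside the margin.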